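`COc1cccc(C[S:8]C)c1.N#C[CH2:1][Br:3]`

At the reactant end of the path, S8 and C1 belong to two separate molecules, `COc1cccc(C[S:8]C)c1` and `N#C[CH2:1][Br:3]`. In the sulfide, S8 carries two carbon groups: a methyl group and a methylene that links it to a six-membered benzene ring. That ring also bears a methoxy group, placed meta to the methylene. In the alkyl halide, C1 is a methylene carbon that bears the cyano group and Br3. The whole change is drawn as `COc1cccc(C[S:8]C)c1.N#C[CH2:1][Br:3]>>COc1cccc(C[S@@+:8](C)[CH2:1]C#N)c1.[Br-:3]`. As drawn, from left to right, this step is a bimolecular alkylation of a sulfide by an alkyl halide to a sulfonium salt. Comparing the two sides of the drawing, one bond forms and one breaks: S8-C1 forms, and C1-Br3 breaks. The ring, the methoxy group and the cyano group keep their bonds as drawn, and so does the methyl group on S8. On the right of the drawing, S8 bears three different carbon groups and a formal positive charge, with one configuration drawn at that centre. Br3 stands alone there as bromide, with a formal negative charge. On that side C1 bears S8 and the cyano group. The path has a single stage.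

For the energies that come next, energies are given in electronic energy at B3LYP-D3(BJ)/ma-def2-SVP (with p functions on hydrogen) in a conductor-like polarizable continuum model of acetonitrile, unless something else is named, and a barrier is counted from the complex of the two partners; the geometries were optimised in that medium too. By bond order is meant the Wiberg bond order in the IAO basis, by charge the IAO charge. Along the path the atoms to watch are S8, C1 and Br3. At 4% of the stretch of the path in which the bonds change the electronic energy at B3LYP-D3(BJ)/ma-def2-SVP (with p functions on hydrogen) in a conductor-like polarizable continuum model of acetonitrile is 4.7 kcal/mol above the complex of the two partners, with S8-C1 at 2.91 Å (bond order 0.05), C1-Br3 at 2.06 Å (0.89).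

Where does the transition state lie? The transition state comes at 50% of the stretch of the path in which the bonds change. What do S8-C1 and C1-Br3 look like there? At 50% of the stretch of the path in which the bonds change the electronic energy at B3LYP-D3(BJ)/ma-def2-SVP (with p functions on hydrogen) in a conductor-like polarizable continuum model of acetonitrile is 15.4 kcal/mol above the complex of the two partners, with S8-C1 at 2.44 Å (bond order 0.40), C1-Br3 at 2.50 Å (0.44). How high is the barrier? The calculation finds a barrier in electronic energy above the complex of the two partners at B3LYP-D3(BJ)/ma-def2-SVP (with p functions on hydrogen) in a conductor-like polarizable continuum model of acetonitrile that comes to 15.4 kcal/mol. Beside it stands a barrier in electronic energy above the complex of the two partners at ωB97M-V/def2-TZVP//B3LYP-D3(BJ)/ma-def2-SVP (with p functions on hydrogen) in a conductor-like polarizable continuum model of acetonitrile that comes to 23.8 kcal/mol. How far have the bond changes come at the transition state? Judged by how far the bond changes have come at the transition state, 49% on average (under 40% early, over 60% late), the transition state is central; the per cent of the stretch says where it lies on the way, which is another measure.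

S8-C1 and C1-Br3 are the bonds to read once more on the product side of the transition state. At 98% of the stretch of the path in which the bonds change the electronic energy at B3LYP-D3(BJ)/ma-def2-SVP (with p functions on hydrogen) in a conductor-like polarizable continuum model of acetonitrile is 2.0 kcal/mol above the complex of the two partners, with S8-C1 at 1.94 Å (bond order 0.88), C1-Br3 at 2.95 Å (0.06). The point at 98% of that stretch is not the path's end: its energy stands 6.5 kcal/mol above the minimum at the product end of the path. The calculation gives a reaction energy in electronic energy between the minima at the two ends of the path at B3LYP-D3(BJ)/ma-def2-SVP (with p functions on hydrogen) in a conductor-like polarizable continuum model of acetonitrile that comes to -4.5 kcal/mol.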